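The question is which bonds change, and between which labelled atoms, in the step `CS[C:5]1=[C:8](C)[C@H:10]2[N:4]=[N:11][C@:1]1(C)[N:7]=[N:3]2>>CS[c:5]1[c:1](C)[n:11][n:4][cH:10][c:8]1C.[N:3]#[N:7]`. As drawn, from left to right, this step is a retro-Diels-Alder loss of dinitrogen from the bicyclic adduct of an azine and an alkyne.

The reactant is a bicycle with C1 and C10 as its bridgeheads, joined by three bridges of two atoms each: N7 and N3, N11 and N4, C5 and C8. Bridgehead C1 carries a methyl group and bridgehead C10 a hydrogen atom. Next to C1, the bridge atom C5 carries a methylthio group; next to C10, the bridge atom C8 carries a methyl group. On the product side stand two molecules: dinitrogen, made of N3 and N7, and a pyridazine whose six ring atoms are C1, C5, C8, C10, N4 and N11. Two bonds break: C1-N7 and N3-C10. No pair of atoms is newly joined on the product side. N7-N3, drawn double in the reactant, is drawn triple in dinitrogen. C1-N11, C1-C5, C10-N4 and C10-C8, each drawn single in the reactant, gain double-bond character in the pyridazine ring. N4-N11 and C5-C8, each drawn double in the reactant, give up double-bond character in that ring.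

Geometries, harmonic frequencies and energies are all computed at B3LYP-D3(BJ)/def2-SVP in the gas phase; each reaction energy is the difference between the separate, relaxed molecules of the two sides: what the product side has, less what the reactant side has; the class is one in which one molecule becomes two; each species counts as an ideal gas at 1 atm, 298.15 K. This step's reaction energy: -57.3 kcal/mol in electronic energy, -70.7 kcal/mol in free energy; the correction is -13.4 kcal/mol. By itself the entropy term is -12.5 kcal/mol: each of the two products has translation and rotation of its own, where the one reactant had a single share; beside the entropy term stands -0.9 kcal/mol of zero-point energy and thermal enthalpy. Over all 8,144 computed steps in which one molecule becomes two, whatever their class, none larger than 24 non-hydrogen atoms, the correction has a median of -15.1 kcal/mol, and four in five lie between -17.1 kcal/mol and -13.3 kcal/mol; a step of an unknown class can go by this: take 15.1 kcal/mol off its electronic reaction energy, give or take 2.0 kcal/mol. The margin is too narrow for some kinds of splitting, though, which take off about 18 kcal/mol. Among 44 counted steps of this class the median correction is -13.4 kcal/mol; -14.2 kcal/mol to -13.1 kcal/mol holds four in five; this step's own correction lies inside that range. Knowing the class sharpens the estimate: take 13.4 kcal/mol off the electronic reaction energy of a further step to reach the one in free energy, margin 0.8 kcal/mol (how far that range reaches from its median); the margins told here describe the correction's spread, not the reaction energy's accuracy. For this step the coarser estimate is -72.4 kcal/mol, the computed value -70.7 kcal/mol: 1.7 kcal/mol away, inside the coarser rule's margin of 2.0 kcal/mol. The class's rule on this step: -57.3 kcal/mol less 13.4 kcal/mol gives -70.7 kcal/mol, which is the computed value to the tenth; the nearer estimate is the class's.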